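`C[CH:9]=[N+:5]=[N-:8].C[C:6]#[C:4]c1cccnc1`

Two bonds have to be made on this board, C9-C4 and N8-C6, in `C[CH:9]=[N+:5]=[N-:8].C[C:6]#[C:4]c1cccnc1>>C[C@H:9]1[N:5]=[N:8][C:6](C)=[C:4]1c1cccnc1`. None breaks outright. We do have to keep an eye on two others: C9-N5 drops to a single bond, and C4-C6 drops to a double bond.

The step drawn here, read from left to right, is a 1,3-dipolar cycloaddition of a diazo compound to an alkyne.

Let us read the left-hand side with care. In the diazo compound, C9 carries a methyl group and one hydrogen and is joined to N5, and N5 is joined to the terminal N8; as drawn, N5 bears a formal positive charge and N8 a formal negative one. In the alkyne, C6 carries a methyl group and C4 carries the pyridine ring. On the right, C9, N5, N8, C6 and C4 make up a five-membered ring, the formal charges are gone, and C9 is a stereocentre. The two ends of the diazo unit, C9 and N8, are the atoms that meet the two ends of the triple bond: C9 goes to C4 and N8 goes to C6.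

We fix our conventions now. The level is B3LYP-D3(BJ)/def2-SVP in the gas phase, the energies are given in electronic energy and a barrier is counted from the complex of the two partners, unless something else is named. By bond order is meant the Wiberg bond order in the IAO basis.

We want three things from the calculation: a place on the path for the transition state, its height, and the state of the two forming bonds there.

Where on the path does the transition state lie? 33% of the stretch of the path in which the bonds change lies before the transition state.

And how high does it stand? The calculation gives an 18.7 kcal/mol barrier above the complex of the two partners, in electronic energy at B3LYP-D3(BJ)/def2-SVP in the gas phase. Beside it we place a 20.2 kcal/mol barrier above the complex of the two partners, in electronic energy at ωB97M-V/def2-TZVP//B3LYP-D3(BJ)/def2-SVP in the gas phase.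

How far have the two forming bonds come at that point? At the transition state the two forming bonds stand, on average, at 26% of their change in bond order; under 40% counts as early and over 60% as late, so it is early; the per cent of the stretch measures something else, the place on the way. Along the path the bonds change in one stage.

Now we walk on along the path, with our eyes on the two gaps on the board. What do C9-C4 and N8-C6 look like beyond the saddle point? In the calculation, once 48% of the stretch of the path in which the bonds change lies behind, the electronic energy at B3LYP-D3(BJ)/def2-SVP in the gas phase has come to 14.7 kcal/mol above the complex of the two partners; C9-C4 measures 2.09 Å (bond order 0.50), N8-C6 measures 2.10 Å (0.47).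

We stay with C9-C4 and N8-C6 at the next stop on the computed path: once 100% of that stretch lies behind, the energy has come to -35.8 kcal/mol; C9-C4 measures 1.55 Å (bond order 0.97), N8-C6 measures 1.51 Å (1.02). From the point at 100% of that stretch the energy has 12.6 kcal/mol yet to fall to the minimum at the product end of the path. The step has a reaction energy that comes to -48.4 kcal/mol between the minima at the two ends of the path, in electronic energy at B3LYP-D3(BJ)/def2-SVP in the gas phase.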